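The groups around the reacting atoms can be read directly from `C[N:1]([CH:7]=O)[CH2:4]C>>C/[N:1]=[CH:4]/C.O=[CH2:7]`. Nitrogen N1 bears a methyl group, the formyl carbon C7 and the methylene carbon C4 of an ethyl group. C4 carries the terminal methyl group of that ethyl group and the hydrogen H4, and C7 carries the carbonyl oxygen. In this step a new bond C7-H4 forms, C4-H4 breaks, N1-C7 breaks, and C4-N1 rises to a double bond. The fragments are the imine `C/C=N/C` and formaldehyde `C=O`. At the transition state the reacting atoms form a ring of four atoms.

The forecaster reasoned that two features would drive up the barrier. It thought that the conjugation of N1 with the carbonyl at C7 would have to be given up. It also thought that the ring of four atoms would hold H4 off a straight line between C4 and C7. The forecaster reasoned that C4-H4 would break ahead of N1-C7 because that bond should weaken only when electron density moved from nitrogen toward C4. It concluded that the two events would stay coupled through the same ring, and that the path would run in one stage with a central transition state.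

To follow the path in energy, unless something else is named, an energy here is an electronic energy at B3LYP-D3(BJ)/def2-SVP in the gas phase, and a barrier is counted from the minimum at the reactant end of the path. Bond orders are Wiberg bond orders in the IAO basis and charges are IAO charges.

The atom to follow here is H4, between C4 and C7, with N1-C7 alongside: 48% into the stretch of the path in which the bonds change, the electronic energy at B3LYP-D3(BJ)/def2-SVP in the gas phase stands at 76.5 kcal/mol above the minimum at the reactant end of the path; C7-H4 is 1.50 Å long (bond order 0.28), C4-H4 is 1.45 Å long (0.55), N1-C7 is 1.59 Å long (0.80). Do the two bonds at H4 change one after the other? Along the path C4-H4 and C7-H4 change together. For the pair C4-H4 and N1-C7, the blind forecast that C4-H4 would change before N1-C7 along the path has the numbers leaning for it: they put C4-H4 ahead, though not by enough on every measure for a firm call.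

Where does the transition state lie? The transition state lies at 59% of the stretch of the path in which the bonds change. The blind forecast that the transition state would be central does not hold: judged by how far the bond changes have come, the transition state is late. This saddle point carries a barrier of 86.3 kcal/mol in electronic energy above the minimum at the reactant end of the path at B3LYP-D3(BJ)/def2-SVP in the gas phase. Beside that figure stands a barrier of 86.5 kcal/mol in electronic energy above the minimum at the reactant end of the path at ωB97M-V/def2-TZVP//B3LYP-D3(BJ)/def2-SVP in the gas phase. On the height of the saddle point, the blind forecast of 63.0 kcal/mol for the barrier in electronic energy above the minimum at the reactant end of the path at B3LYP-D3(BJ)/def2-SVP in the gas phase lies 23.3 kcal/mol under the calculated value. Regarding the form of the profile, the blind forecast that the path would run in one stage holds: the path has a single stage.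

Attention now moves to N1-C7, the bond that joins the two fragments: 99% into the stretch of the path in which the bonds change, the electronic energy at B3LYP-D3(BJ)/def2-SVP in the gas phase stands at 60.6 kcal/mol above the minimum at the reactant end of the path; C7-H4 is 1.14 Å long (bond order 0.89), C4-H4 is 2.24 Å long (0.01), N1-C7 is 2.04 Å long (0.21). At 99% of that stretch the path is not yet at its end: the energy there lies 22.7 kcal/mol above the minimum at the product end of the path. The calculation gives a reaction energy in electronic energy between the minima at the two ends of the path at B3LYP-D3(BJ)/def2-SVP in the gas phase that comes to 37.9 kcal/mol.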